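In `O=[C:4]([N:8]=[N+:7]=[N-:3])[c:2]1ccncc1>>[N:3]#[N:7].O=[C:4]=[N:8][c:2]1ccncc1`, C2-N8 forms. C2-C4 breaks. N8-N7 breaks as well. As drawn, from left to right, this step is a Curtius rearrangement. The left side holds a single molecule, an acyl azide built on a six-membered pyridine ring. The ring carbon C2, para to the ring nitrogen, bears the carbonyl carbon C4 as its one substituent. C4 carries a doubly bonded oxygen and is singly bonded to N8, the azide nitrogen attached to carbon. The azide chain runs from N8 through N7 to N3, with double bonds drawn along it, a formal positive charge on N7 and a formal negative charge on N3. The right side holds two neutral molecules. One is dinitrogen, made of N3 and N7 alone, which are joined there by a triple bond. The other is a pyridyl isocyanate, in which N8 has exactly two partners, the ring carbon C2 and the carbon C4. C4-N8 rises to a double bond, and C4 is now bound to two atoms, N8 and the oxygen, by a double bond to each. A reaction energy is the difference between the separate, relaxed molecules of the two sides; both levels are run on one set of geometries, from B3LYP-D3(BJ)/def2-SVP; the comparison is of electronic energies in the gas phase. This step's reaction energy reads -46.0 kcal/mol at B3LYP-D3(BJ)/def2-SVP and -54.9 kcal/mol at ωB97M-V/def2-TZVP: a shift of -8.9 kcal/mol. Over 224 counted steps of this class, the same change of level shifts the reaction energy by -9.1 kcal/mol in the median, by -9.6 kcal/mol to -8.6 kcal/mol in eight of ten; this step is among those counted and lies inside that span. As to a further step of the class, the class's rule gives its reaction energy at ωB97M-V/def2-TZVP as the one at B3LYP-D3(BJ)/def2-SVP less 9.1 kcal/mol, allowing 0.5 kcal/mol, that span's farthest reach from its median; that margin is on the change of level alone. On this step: -46.0 kcal/mol less 9.1 kcal/mol gives -55.1 kcal/mol, where ωB97M-V/def2-TZVP gives -54.9 kcal/mol, a gap of 0.2 kcal/mol, inside the margin.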